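In `CC[C:9](=[O:5])/[C:1](OC(F)(F)F)=[C:3](/C)[O:4][C:8](C)=O>>CC/[C:9]([O:5][C:8](C)=O)=[C:1](\OC(F)(F)F)[C:3](C)=[O:4]`, O5-C8 forms and O4-C8 breaks. The step drawn here, read from left to right, is a 1,5-shift of an acyl group between the two oxygens of an enol ester of a 1,3-dicarbonyl compound. C8 is the carbonyl carbon of the acyl group, and in the reactant it is bonded to O4, which is attached to C3; C3 also carries a methyl group. O5 is the ketone oxygen on C9, and C9 carries an ethyl group. Between C3 and C9 stands C1 with its trifluoromethoxy group. The drawn structures show the rest of the change: C9-C1 rises to a double bond, C3-O4 rises to a double bond, O5-C9 drops to a single bond and C1-C3 drops to a single bond. In the product the acyl group is bonded to O5, and the ketone stands at C3. The saddle point between these structures and the minima on both sides were optimised at B3LYP-D3(BJ)/def2-SVP in the gas phase. How high is the barrier at that level, what reaction energy belongs to it, and how far do the numbers differ at other levels, each a single point on the optimised structures?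

Unless something else is named, an energy here is an electronic energy at B3LYP-D3(BJ)/def2-SVP in the gas phase, and a barrier is counted from the reactant at its lowest located minimum. For the passage of the acyl group from O4 to O5, the calculation gives a 12.7 kcal/mol barrier in electronic energy above the reactant at its lowest located minimum at B3LYP-D3(BJ)/def2-SVP in the gas phase. The step also carries a reaction energy of 0.0 kcal/mol in electronic energy between the separate, relaxed molecules of the two sides at B3LYP-D3(BJ)/def2-SVP in the gas phase.

The next level to take is B3LYP-D3(BJ)/6-31G(d), which retains the functional of the optimisation and exchanges the basis set. Its single point on the saddle point yields a 12.4 kcal/mol barrier in electronic energy above the reactant at its lowest located minimum at B3LYP-D3(BJ)/6-31G(d)//B3LYP-D3(BJ)/def2-SVP in the gas phase. For the two sides, the single points yield a reaction energy of -0.3 kcal/mol in electronic energy between the separate, relaxed molecules of the two sides at B3LYP-D3(BJ)/6-31G(d)//B3LYP-D3(BJ)/def2-SVP in the gas phase. In electronic energy in the gas phase, the change from B3LYP-D3(BJ)/def2-SVP to B3LYP-D3(BJ)/6-31G(d)//B3LYP-D3(BJ)/def2-SVP moves the barrier, counted from the reactant at its lowest located minimum, by 0.2 kcal/mol, which counts as about the same.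

The remaining level, B3LYP/6-31G(d), keeps that basis set and omits the dispersion correction. Its single point on the saddle point yields a 12.5 kcal/mol barrier in electronic energy above the reactant at its lowest located minimum at B3LYP/6-31G(d)//B3LYP-D3(BJ)/def2-SVP in the gas phase. For the two sides, the step comes out with a reaction energy of 0.5 kcal/mol in electronic energy between the separate, relaxed molecules of the two sides at B3LYP/6-31G(d)//B3LYP-D3(BJ)/def2-SVP in the gas phase. In electronic energy in the gas phase, the change from B3LYP-D3(BJ)/def2-SVP to B3LYP/6-31G(d)//B3LYP-D3(BJ)/def2-SVP moves the barrier, counted from the reactant at its lowest located minimum, by 0.2 kcal/mol, which counts as about the same.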